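Student: How high is the barrier of this step, and how far does the number differ from one level of theory to another?

Tutor: Begin with the structures, with no number yet. The step as drawn is `COc1ccc([C:4]2=[CH:3][C@H:2]3O[C@@H:5]2[CH:7]=[CH:8]3)cc1>>COc1ccc([C:4]#[CH:3])cc1.o1[cH:2][cH:8][cH:7][cH:5]1`. C4 carries the para-methoxyphenyl group, and C3 next to it carries one hydrogen; a double bond joins these two carbons in the reactant. C2 and C5 are the two bridgehead carbons, and the bridging oxygen sits on both of them. C2 also bears C8, C5 also bears C7, and C7 and C8 make up the second double bond of the reactant. Two bonds must break: C2-C3 and C5-C4. On the right, C3 and C4 stand in the alkyne with the aryl ring on C4, and C2, C8, C7 and C5 stand with the oxygen in a five-membered ring.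

The step drawn here, read from left to right, is a retro-Diels-Alder loss of an alkyne from a 7-oxanorbornadiene to a furan.

The saddle point and the minima on both sides were optimised at B3LYP-D3(BJ)/def2-SVP, and each other level here is a single point on those geometries. Two questions are open. How high does the calculation place the saddle point above the reactant? How far does that number differ from level to level?

For what comes next, unless something else is named, an energy here is an electronic energy at B3LYP-D3(BJ)/def2-SVP in the gas phase, and a barrier is counted from the reactant at its lowest located minimum. Take the shifts one level at a time, beginning from the geometry's own level. Going from B3LYP-D3(BJ)/def2-SVP to B3LYP/6-31G(d)//B3LYP-D3(BJ)/def2-SVP, in electronic energy in the gas phase, moves the barrier, counted from the reactant at its lowest located minimum, by 0.9 kcal/mol, which counts as about the same. Next in the row of names, going from B3LYP-D3(BJ)/def2-SVP to B3LYP-D3(BJ)/6-31G(d)//B3LYP-D3(BJ)/def2-SVP, in electronic energy in the gas phase, raises the barrier, counted from the reactant at its lowest located minimum, by 1.1 kcal/mol. Then comes a level with a different name, where going from B3LYP-D3(BJ)/def2-SVP to M06-2X/6-31G(d)//B3LYP-D3(BJ)/def2-SVP, in electronic energy in the gas phase, raises the barrier, counted from the reactant at its lowest located minimum, by 3.8 kcal/mol. Two levels with their own basis sets remain. For the first of them, going from B3LYP-D3(BJ)/def2-SVP to PBE0-D3(BJ)/def2-TZVP//B3LYP-D3(BJ)/def2-SVP, in electronic energy in the gas phase, raises the barrier, counted from the reactant at its lowest located minimum, by 4.5 kcal/mol. For the second, going from B3LYP-D3(BJ)/def2-SVP to ωB97X-D/6-311+G(d,p)//B3LYP-D3(BJ)/def2-SVP, in electronic energy in the gas phase, raises the barrier, counted from the reactant at its lowest located minimum, by 6.2 kcal/mol.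

And the barriers themselves, in the same order of levels? With the saddle point and the minima on both sides kept as optimised at B3LYP-D3(BJ)/def2-SVP, the barrier in electronic energy above the reactant at its lowest located minimum in the gas phase comes to 35.9 kcal/mol at B3LYP-D3(BJ)/def2-SVP, 36.8 kcal/mol at B3LYP/6-31G(d), 37.0 kcal/mol at B3LYP-D3(BJ)/6-31G(d), 39.7 kcal/mol at M06-2X/6-31G(d), 40.4 kcal/mol at PBE0-D3(BJ)/def2-TZVP and 42.2 kcal/mol at ωB97X-D/6-311+G(d,p).

Now the far end of the path, where the alkyne and the five-membered ring stand as separate molecules. How far apart do the two sides of the step lie? The calculation puts an 11.8 kcal/mol reaction energy in electronic energy between the separate, relaxed molecules of the two sides at B3LYP-D3(BJ)/def2-SVP in the gas phase at the geometry's own level. Beside it stand a 7.1 kcal/mol reaction energy in electronic energy between the separate, relaxed molecules of the two sides at B3LYP/6-31G(d)//B3LYP-D3(BJ)/def2-SVP in the gas phase and a 14.5 kcal/mol reaction energy in electronic energy between the separate, relaxed molecules of the two sides at B3LYP-D3(BJ)/6-31G(d)//B3LYP-D3(BJ)/def2-SVP in the gas phase. Next in the row comes a 14.9 kcal/mol reaction energy in electronic energy between the separate, relaxed molecules of the two sides at M06-2X/6-31G(d)//B3LYP-D3(BJ)/def2-SVP in the gas phase. The two remaining levels give a 17.3 kcal/mol reaction energy in electronic energy between the separate, relaxed molecules of the two sides at PBE0-D3(BJ)/def2-TZVP//B3LYP-D3(BJ)/def2-SVP in the gas phase and a 13.5 kcal/mol reaction energy in electronic energy between the separate, relaxed molecules of the two sides at ωB97X-D/6-311+G(d,p)//B3LYP-D3(BJ)/def2-SVP in the gas phase.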